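Here is today's step, exactly as drawn: `C[C:8]#[C:9][C@@H:3](C1OCCO1)[O:2][S:4]C>>C[C:8](=[C:9]=[CH:3]C1OCCO1)[S@@:4](C)=[O:2]`. The forecaster pictured a single loop of electrons running through O2, C3, C9, C8 and S4, and it expected no intermediate along the way. The step drawn here, read from left to right, is a [2,3]-sigmatropic rearrangement of a propargylic sulfenate to an allenyl sulfoxide.

Let us read the drawing together. On the left, C3 carries the dioxolane ring and the oxygen O2, O2 is joined to S4, and S4 bears a methyl group. C9 and C8 are the two alkyne carbons, and C8 carries the second methyl group. On the right, C8-S4 forms and C3-O2 breaks, C8-C9 drops from a triple to a double bond, C9-C3 rises from a single to a double bond, and S4 now holds O2 as a sulfoxide oxygen.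

What can you reason from that alone? The forecaster reasoned that a weak sulfur-oxygen single bond would give way to a strong sulfoxide bond, and it concluded that the step should be clearly exothermic. The forecaster judged that such a driving force and such a compact loop should place the saddle point early. And the bonds at that saddle point? C3-O2 should be only moderately stretched. C8-S4 would still be long, with a good stretch left before it reached its final length. And the height of the barrier? The forecaster mistakenly thought that the dioxolane ring would stabilise the partial positive character developing at C3; joined through its saturated acetal carbon, the ring is in fact inductively electron-withdrawing. On the forecaster's premise, that help should lower the barrier somewhat.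

Now the calculation. For the energies, unless the sentence names something else, read every energy as electronic energy at ωB97M-V/def2-TZVP on geometries from B3LYP-D3(BJ)/def2-SVP in the gas phase and every barrier as measured from the minimum at the reactant end of the path. Before the height itself, what does the medium do? The barrier, counted from the reactant at its lowest located minimum, moves by 0.6 kcal/mol on the way from the gas phase into the SMD (solvation model based on density) continuum model of acetonitrile, at B3LYP-D3(BJ)/def2-SVP, in electronic energy: the two values count as about the same. The barrier, counted from the reactant at its lowest located minimum, moves by 0.0 kcal/mol on the way from the gas phase into the SMD (solvation model based on density) continuum model of toluene, at B3LYP-D3(BJ)/def2-SVP, in electronic energy: the two values count as about the same. How high is the climb in the gas phase? With the saddle point and the minima on both sides kept as optimised at B3LYP-D3(BJ)/def2-SVP, the barrier in electronic energy above the minimum at the reactant end of the path in the gas phase comes to 20.8 kcal/mol at B3LYP-D3(BJ)/def2-SVP, 21.2 kcal/mol at B3LYP/6-31G(d), 26.3 kcal/mol at M06-2X/6-311+G(d,p), 23.5 kcal/mol at M06-2X/def2-TZVP and 21.4 kcal/mol at ωB97M-V/def2-TZVP. The blind forecast of 19.0 kcal/mol for the barrier in electronic energy above the minimum at the reactant end of the path at ωB97M-V/def2-TZVP//B3LYP-D3(BJ)/def2-SVP in the gas phase proved 2.4 kcal/mol too low. And the step as a whole? It comes to a reaction energy of -0.5 kcal/mol in electronic energy between the minima at the two ends of the path at ωB97M-V/def2-TZVP//B3LYP-D3(BJ)/def2-SVP in the gas phase. At this level and between these two minima, that is closer to thermoneutral than the clearly exothermic step the forecaster expected.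

Let us turn to the saddle point itself. It has a single imaginary frequency of 271i cm-1, and the path has a single stage. Take the new bond, where the calculation has a C8-S4 distance of 1.86 Å at the product end of the path. Against that, the optimised structure has a C8-S4 distance of 2.32 Å at the transition state. The forecast of 2.45 Å for C8-S4 proved 0.13 Å too long, which counts as a hit. For the bond that breaks, you begin with a C3-O2 distance of 1.43 Å at the reactant end of the path. The same bond then shows a C3-O2 distance of 1.94 Å at the transition state. The forecast of 2.00 Å for C3-O2 proved 0.06 Å too long, which counts as a hit.

Now, how far have the bonds come at that point? Bond orders are Wiberg bond orders in the IAO basis and charges are IAO charges, at B3LYP-D3(BJ)/def2-SVP. Around the loop you read a C9-C3 bond order of 1.41 at the transition state, an O2-S4 bond order of 1.13 and a C8-C9 bond order of 2.30. What about the charges on the oxygen and the sulfur? The path opens with -0.51 e on O2 at the reactant end of the path and 0.34 e on S4. Next come -0.67 e on O2 at the transition state and 0.69 e on S4. The two bonds that form and break in the drawing show a C8-S4 bond order of 0.38 and a C3-O2 bond order of 0.42. C8-S4 stands at 48% of its change in bond order, and C3-O2 stands at 55% of its change in bond order. On average the two forming and breaking bonds stand at 52% of their change in bond order, with a synchronicity of 0.94 at the transition state. The blind forecast that the transition state would be early does not hold: the transition state is central.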